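Groups at the reacting atoms, straight off the drawing: `C/[N+:6]([CH2-:9])=[CH:7]\c1ccc(F)cc1.[CH:5]#[CH:1]>>C[N:6]1[CH2:9][CH:1]=[CH:5][C@H:7]1c1ccc(F)cc1`. The step drawn here, read from left to right, is a 1,3-dipolar cycloaddition of an azomethine ylide to an alkyne.

The left partner is the ylide. N6 bears a methyl group and the formal positive charge, and it links two carbons. C9 is a methylene end with the formal negative charge. C7 carries one hydrogen and a para-fluorophenyl ring, and it is double-bonded to N6. The other partner is acetylene: C5 and C1 are joined by a triple bond, with one hydrogen on each carbon. The right side is one neutral molecule, a dihydropyrrole with the methyl group on N6: a five-membered ring of N6, C9, C1, C5 and C7. Two bonds form, C7-C5 and C9-C1, each joining a ylide carbon to an alkyne carbon. Nothing is cut outright: C7-N6 drops to a single bond, and C5-C1 is a double bond in the ring. The formal charges on N6 and C9 are gone in the product. C7 has four different neighbours on the right side, namely N6, C5, its hydrogen and the aryl ring, and the drawing fixes its configuration.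

All energies are electronic energies in the gas phase; one set of geometries, optimised at B3LYP-D3(BJ)/def2-SVP, serves both levels; by reaction energy is meant the difference between the separate, relaxed molecules of the two sides. This step's reaction energy reads -84.1 kcal/mol at M06-2X/def2-TZVP and -90.3 kcal/mol at ωB97M-V/def2-TZVP: a shift of -6.2 kcal/mol. For this class (482 counted steps), the median shift is -5.5 kcal/mol, with eight of ten between -6.7 kcal/mol and -4.3 kcal/mol; this step is among those counted and lies inside that span. As to a further step of the class, the estimate of the reaction energy at ωB97M-V/def2-TZVP is the value at M06-2X/def2-TZVP less 5.5 kcal/mol, usually to within 1.2 kcal/mol, that span's farthest reach from its median; it is the shift's spread that the margin measures: how near either level comes to the true value is another matter. Worked on this step, -84.1 kcal/mol less 5.5 kcal/mol makes -89.6 kcal/mol; the value computed at ωB97M-V/def2-TZVP is -90.3 kcal/mol, a gap of 0.7 kcal/mol, inside the margin.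

How often such an estimate holds was counted on some computed cases of the class; for further cases it may hold less often.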